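I start with the drawing. The dimethoxymethyl member is `COC(OC)[CH2:5][OH:1].COC[N:2]=[CH2:9]>>COC(OC)[CH:5]=[O:1].COC[NH:2][CH3:9]`. The 3-fluorophenyl member is `Fc1cccc([CH2:5][OH:1])c1.COC[N:2]=[CH2:9]>>Fc1cccc([CH:5]=[O:1])c1.COC[NH:2][CH3:9]`. In both, C5 bears O1 with its H1, the hydrogen H5 and the varied group. In the partner, N2 is double-bonded to C9 and carries a methoxymethyl group. That partner is the same in both reactions.

Now the one change. The 3-fluorophenyl ring is bonded to C5 through a ring carbon, with the fluorine meta to that carbon. The dimethoxymethyl group is bonded to C5 through a carbon bearing two methoxy groups. So the change sits directly on a reacting atom.

What must happen? H5 must leave C5 and bond to C9. H1 must leave O1 and bond to N2. So two bonds form and two break. C5-O1 rises to a double bond, and C9-N2 drops to a single bond.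

I turn to the forecast made from these structures. The forecaster reasoned that C5 would take on positive, carbonyl-like character as H5 departed. It reasoned that the ring of the 3-fluorophenyl group would spread that character through conjugation. The forecaster argued that the fluorine would add only a small inductive pull. The forecaster thought the two oxygens of the dimethoxymethyl group would stand too distant to donate into C5. It expected them to act as inductive withdrawers that would make hydride loss harder. The forecaster judged the benzylic carbon-hydrogen bond to be the weaker one. The forecaster concluded that the 3-fluorophenyl member would have the lower barrier, and it guessed a figure for the gap.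

Unless something else is named, an energy here is an electronic energy at ωB97M-V/def2-TZVP on geometries from B3LYP-D3(BJ)/def2-SVP in the gas phase and a barrier is counted from the separated molecules. As for the two barriers, the blind forecast that the 3-fluorophenyl member would have the lower barrier holds: the barrier in electronic energy above the separated molecules at ωB97M-V/def2-TZVP//B3LYP-D3(BJ)/def2-SVP in the gas phase for the dimethoxymethyl member, 29.0 kcal/mol, is higher than that for the 3-fluorophenyl member, 25.6 kcal/mol. The blind forecast of 3.0 kcal/mol for the gap by which the 3-fluorophenyl member would lie below the other, both barriers taken in electronic energy above the separated molecules at ωB97M-V/def2-TZVP//B3LYP-D3(BJ)/def2-SVP in the gas phase, came out 0.4 kcal/mol too small, which counts as a hit. In the calculation, the barrier in electronic energy above the separated molecules at ωB97M-V/def2-TZVP//B3LYP-D3(BJ)/def2-SVP in the gas phase of the dimethoxymethyl member lies 3.4 kcal/mol above that of the 3-fluorophenyl member.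

Now I open the two transition states. By bond order is meant the Wiberg bond order in the IAO basis, by charge the IAO charge, at B3LYP-D3(BJ)/def2-SVP. The group stands on C5. I ask about the bond that C5 gives up. H5-C5 at the transition state of the dimethoxymethyl member, 1.24 Å, is shorter than that bond at the transition state of the 3-fluorophenyl member, 1.28 Å. That hydrogen is bound for C9, and I check its arrival. H5-C9 at the transition state of the dimethoxymethyl member, 1.55 Å, is longer than that bond at the transition state of the 3-fluorophenyl member, 1.50 Å. Then I go to the other hydrogen, on O1. O1-H1 at the transition state of the dimethoxymethyl member, 1.35 Å, is longer than that bond at the transition state of the 3-fluorophenyl member, 1.30 Å. I sweep the remaining atoms and the bond to N2. The two members are about the same in the H1-N2 distance, the charge on H5, the charge on O1, the charge on H1, the charge on C9 and the charge on N2, all at the transition state. C5 itself is still open. The charge on C5 at the transition state of the dimethoxymethyl member, 0.05 e, is more negative than that at the transition state of the 3-fluorophenyl member, 0.08 e.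

Next I compare the bonds inside each member, starting with the dimethoxymethyl one. At the transition state of the dimethoxymethyl member, O1-H1 is further along than H5-C5, and H5-C5 and H5-C9 are about equally far along at the transition state of the dimethoxymethyl member. At the transition state of the dimethoxymethyl member, O1-H1 and H1-N2 are about equally far along. I do the same for the 3-fluorophenyl one. At the transition state of the 3-fluorophenyl member, O1-H1 is further along than H5-C5, and at the transition state of the 3-fluorophenyl member, H5-C5 and H5-C9 are about equally far along. O1-H1 and H1-N2 are about equally far along at the transition state of the 3-fluorophenyl member. I place the saddle point on the path. The transition state is central in both members.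

Where does each step end? The reaction energy in electronic energy between the separate, relaxed molecules of the two sides at ωB97M-V/def2-TZVP//B3LYP-D3(BJ)/def2-SVP in the gas phase for the 3-fluorophenyl member, -12.6 kcal/mol, is lower than that for the dimethoxymethyl member, -4.7 kcal/mol. One more look at the two barriers. The barrier in electronic energy above the separated molecules at B3LYP-D3(BJ)/def2-SVP in the gas phase for the 3-fluorophenyl member, 13.7 kcal/mol, is lower than that for the dimethoxymethyl member, 17.0 kcal/mol.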